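`O=[C:5]1[O:1][CH2:9][CH:6]=[CH:4][C@H:8]1C(F)F>>O=[C:5]=[O:1].FC(F)/[CH:8]=[CH:4]\[CH:6]=[CH2:9]`

`COC[C@@H:8]1[CH:4]=[CH:6][CH2:9][O:1][C:5]1=O>>COC/[CH:8]=[CH:4]\[CH:6]=[CH2:9].O=[C:5]=[O:1]`

The two reactions shown share their class: either one, taken from left to right as drawn, is a retro-hetero-Diels-Alder loss of carbon dioxide from a 3,6-dihydro-2-pyranone to a diene.

The difluoromethyl member and the methoxymethyl member have the same kind of ring on the left-hand side: six atoms, one of them oxygen, with a carbonyl group and a carbon-carbon double bond in it. In ring order the atoms are C5, O1, C9, C6, C4 and C8, with C5 the carbonyl carbon, C9 a methylene carbon and C4-C6 the double bond. The right-hand side of each member holds two molecules: carbon dioxide, built from C5, O1 and the carbonyl oxygen, and an open-chain diene with the carbon chain C8, C4, C6, C9. In both members C8-C5 breaks and C9-O1 breaks. O1-C5 rises to a double bond. C8-C4 rises to a double bond, C6-C9 rises to a double bond, and C4-C6 drops to a single bond. The one group that is changed is the group on C8: difluoromethyl in the difluoromethyl member, methoxymethyl in the methoxymethyl member. On the left-hand side it sits on C8 itself, the ring carbon bonded to C5 and C4, an atom whose bonds change. On the right-hand side it sits on C8 again, now the diene end opposite C9.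

Right-hand side less left-hand side, taken between the separate, relaxed molecules of the two sides: that is either member's reaction energy; which member has the lower, that is the more negative, reaction energy is said only for differences above 1.0 kcal/mol; the reaction energies compared are electronic ones, for the gas phase; reactants and products keep the structures optimised at B3LYP-D3(BJ)/def2-SVP, at whichever level their energy is computed.

For the reaction energy at B3LYP-D3(BJ)/def2-SVP the calculation returns 3.4 kcal/mol for the difluoromethyl member and 3.5 kcal/mol for the methoxymethyl member; neither is named as the lower, since 0.1 kcal/mol is too close to call.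

At ωB97M-V/def2-TZVP the difluoromethyl member shows a reaction energy of 2.2 kcal/mol, the methoxymethyl member one of 3.3 kcal/mol; the two differ by 1.1 kcal/mol, with the difluoromethyl member the lower.

Subtracting the difluoromethyl member's reaction energy from the methoxymethyl member's gives the energy of a formal exchange: the methoxymethyl member's reaction forwards, the difluoromethyl member's backwards.

Between B3LYP-D3(BJ)/def2-SVP and ωB97M-V/def2-TZVP the shifts in reaction energy are -1.2 kcal/mol for the difluoromethyl member, -0.2 kcal/mol for the methoxymethyl member: the difference goes from +0.1 kcal/mol to +1.1 kcal/mol, a change of 1.0 kcal/mol.

The count for this class covers 387 pairs built from 306 reactions: one reaction energy shifts by 1.3 kcal/mol and a pair's difference by 0.4 kcal/mol (median sizes); in eight pairs out of ten the difference changes by 1.2 kcal/mol at most; ranking is possible at B3LYP-D3(BJ)/def2-SVP for 285 pairs: at ωB97M-V/def2-TZVP the ranking comes out the same in 254, opposite in none, too close to call in 31; the pairs counted for the class include this pair.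

If a further pair from the class is to be judged, take the difference at ωB97M-V/def2-TZVP to be its value at B3LYP-D3(BJ)/def2-SVP: within 1.2 kcal/mol of that value eight times out of ten; of the 285 ranked pairs the ranking survives in 254; one reaction energy alone shifts by 1.3 kcal/mol in the median, at least double the 0.4 kcal/mol of a difference; the accuracy of either level is not what these counts test.

Held against that rule, this pair's difference changes by 1.0 kcal/mol, within the rule's 1.2 kcal/mol; no ranking can be given at B3LYP-D3(BJ)/def2-SVP; at ωB97M-V/def2-TZVP the difluoromethyl member is the lower.

How often such an estimate holds was counted on some computed cases of the class; for further cases it may hold less often.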